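On the left of `N#Cc1ccc([C:1]2=[CH:6][CH2:8][S:4][CH:5]=[CH:2]2)cc1>>N#Cc1ccc(/[C:1]([CH:6]=[CH2:8])=[CH:2]/[CH:5]=[S:4])cc1`, a phenyl ring with a cyano group para to C1 sits on C1. S4 stands between C8, a methylene carbon, and C5, which bears one hydrogen. C6 is the neighbour of C8 and C2 the neighbour of C5, and each of them carries one hydrogen.

As drawn, from left to right, this step is a six-electron ring opening of a 2H-thiopyran, in which the bond from sulfur to the saturated ring carbon breaks, to an open-chain thiocarbonyl compound with a cis middle double bond.

What is each molecule? The reactant holds a ring of six atoms, sulfur and five carbons, with two carbon-carbon double bonds in it. In the reactant these are C1-C6 and C2-C5. The product is an open chain of five carbons that ends in sulfur, with the aryl group as a branch on C1.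

Which bonds are gone, and which are new? S4-C8 breaks. No two atoms that were apart in the reactant are bonded in the product. S4-C5 rises to a double bond. C8-C6 rises to a double bond. C1-C2 rises to a double bond. C6-C1 drops to a single bond. C2-C5 drops to a single bond.

What stands at the two ends of the chain? S4 has C5 as its one neighbour, and C5 keeps its hydrogen. At the other end, C8 is a methylene end in a vinyl group, attached to C1 through C6.

One set of geometries, optimised at B3LYP-D3(BJ)/def2-SVP, serves both levels; all energies are electronic energies in the gas phase; a reaction energy is the difference between the reactant and the product, each at its lowest located minimum. From M06-2X/def2-TZVP to ωB97M-V/def2-TZVP this step's reaction energy goes from 19.1 kcal/mol to 20.4 kcal/mol; that is a shift of +1.3 kcal/mol. Within the class, over 290 counted steps, the same change of level shifts the reaction energy by +1.4 kcal/mol in the median, by +0.8 kcal/mol to +1.7 kcal/mol in eight of ten; this step is among those counted and lies inside that span. Given a further step of the class, the reaction energy at ωB97M-V/def2-TZVP is estimated as the one at M06-2X/def2-TZVP plus 1.4 kcal/mol, give or take 0.6 kcal/mol (how far that span reaches from its median); the margin is on the shift between the two levels alone, not on how accurate either level is. Applied to this step, the rule turns 19.1 kcal/mol into 20.5 kcal/mol (plus 1.4 kcal/mol), against 20.4 kcal/mol at ωB97M-V/def2-TZVP, 0.1 kcal/mol away, inside the margin.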